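In `COC[CH2:6][S:7][S@:1](C(C)(C)C)=[O:3]>>COC[CH:6]=[S:7].CC(C)(C)[S:1][OH:3]`, a methoxymethyl group sits on C6 and a tert-butyl group sits on S1. The step drawn here, read from left to right, is a syn elimination of a thiosulfinate over five centres, giving a thiocarbonyl compound and a sulfenic acid. The left side is a single molecule, the thiosulfinate, in which C6 is a methylene carbon and S7 is a divalent sulfur between C6 and S1. H6 is one of the two hydrogens of that methylene carbon. S1 is drawn as a stereocentre of defined configuration, with O3 doubly bonded to it. The right side consists of two molecules. One is the thiocarbonyl compound, in which S7 is the terminal atom. The other is the sulfenic acid, in which O3 bears the former H6 and S1 has no stereo mark. The new bond is H6-O3. H6-C6 and S7-S1 are gone. C6-S7 rises to a double bond, and S1-O3 drops to a single bond. In the thiosulfinate the reacting atoms run in the chain H6, C6, S7, S1, O3, the new bond joins its two ends, and at the transition state these five atoms form a ring. Neither side bears a formal charge as drawn. A single level serves throughout, B3LYP-D3(BJ)/def2-SVP in the gas phase, for geometries and harmonic frequencies too; a reaction energy here is the product side's energy less the reactant side's, taken between the separate, relaxed molecules of the two sides; the class is one in which one molecule becomes two; 298.15 K, every species an ideal gas at 1 atm; the entropy term means minus the temperature times the entropy of the product side less that of the reactant side, so lost entropy shows as a plus. This step's reaction energy is 21.1 kcal/mol in electronic energy and 5.8 kcal/mol in free energy: a correction of -15.3 kcal/mol. -13.2 kcal/mol is the entropy term by itself: splitting one molecule into two trades vibration for translation and rotation; beside the entropy term stands -2.1 kcal/mol of zero-point energy and thermal enthalpy. Across all classes, over 8,900 computed steps in which one molecule becomes two (none larger than 27 non-hydrogen atoms), the median of the corrections is -15.2 kcal/mol and four in five fall between -17.1 kcal/mol and -13.4 kcal/mol; for a similar step of a class not counted here the rule by the count of molecules says: take 15.2 kcal/mol off its electronic reaction energy; margin 1.9 kcal/mol. The margin is too narrow for some kinds of splitting, though, which take off about 18 kcal/mol. In this one class 96 steps are counted: median correction -14.2 kcal/mol, four fifths of them between -15.5 kcal/mol and -13.5 kcal/mol; the step told here stands inside that range. The reaction energy in free energy of a further step of this class is estimated as its electronic reaction energy less 14.2 kcal/mol, the margin being 1.3 kcal/mol, and at least four in five of the counted corrections lie that near the median; the margins told here describe the correction's spread, not the reaction energy's accuracy. The rule by the count of molecules, worked on this step, gives 5.9 kcal/mol where the calculation has 5.8 kcal/mol: 0.1 kcal/mol apart, inside that rule's margin of 1.9 kcal/mol. The class's rule on this step: 21.1 kcal/mol less 14.2 kcal/mol gives 6.9 kcal/mol, which lies 1.1 kcal/mol from the computed 5.8 kcal/mol, inside the class's margin of 1.3 kcal/mol; the nearer estimate is the one by the count of molecules.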